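`CO/[CH:8]=[CH:1]/[CH:4]=[CH2:7].C/[CH:2]=[CH:5]/C#N`

Six carbons make up the ring in which everything happens at the transition state: C8, C1, C4 and C7 from the methoxy diene `C=C/C=C/OC`, and C2 and C5 from the nitrile `C/C=C/C#N`. The labelled reaction is `CO/[CH:8]=[CH:1]/[CH:4]=[CH2:7].C/[CH:2]=[CH:5]/C#N>>CO[C@@H:8]1[CH:1]=[CH:4][CH2:7][C@@H:2](C)[C@@H:5]1C#N`. Reading the drawn structures, C7-C2 forms and C8-C5 forms. C7-C4 drops to a single bond, C1-C8 drops to a single bond, and C2-C5 drops to a single bond. C4-C1 rises to a double bond. The methoxy group stands on C8, the cyano group on C5 and the methyl group on C2, so the product `CO[C@@H]1C=CC[C@@H](C)[C@@H]1C#N` carries three neighbouring stereocentres on a cyclohexene. The approach in the calculation is endo.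

For anyone who wants to use a computed barrier, two plain questions are open. How high is the climb to this saddle point? And how does that number depend on the level chosen to evaluate it? The saddle point and the minima on both sides were optimised at one level, and every other level is a single point on those structures. A word on conventions comes before any energy: the level is B3LYP-D3(BJ)/def2-SVP in the gas phase and the energies are given in electronic energy, unless something else is named; a barrier is counted from the separated molecules.

At the geometry's own level the climb comes out as a barrier of 13.3 kcal/mol in electronic energy above the separated molecules at B3LYP-D3(BJ)/def2-SVP in the gas phase. With the next level in line the computed value is a barrier of 23.7 kcal/mol in electronic energy above the separated molecules at B3LYP/def2-SVP//B3LYP-D3(BJ)/def2-SVP in the gas phase. The same saddle point then shows a barrier of 17.2 kcal/mol in electronic energy above the separated molecules at B3LYP-D3(BJ)/def2-TZVP//B3LYP-D3(BJ)/def2-SVP in the gas phase. A further single point yields a barrier of 11.3 kcal/mol in electronic energy above the separated molecules at PBE0-D3(BJ)/def2-SVP//B3LYP-D3(BJ)/def2-SVP in the gas phase. The final level of the set has a barrier of 16.7 kcal/mol in electronic energy above the separated molecules at ωB97X-D/def2-SVP//B3LYP-D3(BJ)/def2-SVP in the gas phase.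

What about the energy of the whole step, from the two molecules to the cyclohexene? The geometry's own level returns a -36.4 kcal/mol reaction energy in electronic energy between the separate, relaxed molecules of the two sides at B3LYP-D3(BJ)/def2-SVP in the gas phase. Next in the same order stands a -27.4 kcal/mol reaction energy in electronic energy between the separate, relaxed molecules of the two sides at B3LYP/def2-SVP//B3LYP-D3(BJ)/def2-SVP in the gas phase. After that comes a -29.6 kcal/mol reaction energy in electronic energy between the separate, relaxed molecules of the two sides at B3LYP-D3(BJ)/def2-TZVP//B3LYP-D3(BJ)/def2-SVP in the gas phase. The fourth entry is a -45.7 kcal/mol reaction energy in electronic energy between the separate, relaxed molecules of the two sides at PBE0-D3(BJ)/def2-SVP//B3LYP-D3(BJ)/def2-SVP in the gas phase. The fifth is a -44.3 kcal/mol reaction energy in electronic energy between the separate, relaxed molecules of the two sides at ωB97X-D/def2-SVP//B3LYP-D3(BJ)/def2-SVP in the gas phase.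

Now the shifts of the barrier against the geometry's own level, in the same order. Going from B3LYP-D3(BJ)/def2-SVP to B3LYP/def2-SVP//B3LYP-D3(BJ)/def2-SVP, in electronic energy in the gas phase, raises the barrier, counted from the separated molecules, by 10.5 kcal/mol. Going from B3LYP-D3(BJ)/def2-SVP to B3LYP-D3(BJ)/def2-TZVP//B3LYP-D3(BJ)/def2-SVP, in electronic energy in the gas phase, raises the barrier, counted from the separated molecules, by 3.9 kcal/mol. Going from B3LYP-D3(BJ)/def2-SVP to PBE0-D3(BJ)/def2-SVP//B3LYP-D3(BJ)/def2-SVP, in electronic energy in the gas phase, lowers the barrier, counted from the separated molecules, by 2.0 kcal/mol. Going from B3LYP-D3(BJ)/def2-SVP to ωB97X-D/def2-SVP//B3LYP-D3(BJ)/def2-SVP, in electronic energy in the gas phase, raises the barrier, counted from the separated molecules, by 3.5 kcal/mol. Outside that comparison, ωB97M-V/def2-TZVP, which benchmarks usually find more accurate, gives this step a barrier of 19.9 kcal/mol and a reaction energy of -40.0 kcal/mol on the same geometries.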